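The forecaster thought first of a hydrogen shift around a closed loop of reacting atoms, with no intermediate on the way. Before weighing that, what do the drawn structures themselves say? The reactant is `C[C:6]([C:9](=O)[CH:4](C)[CH3:3])=[CH2:2]`. C9 is the carbonyl carbon. On one side it carries C4, which bears a methyl group and the methyl carbon C3 with its hydrogen H3. On the other side it carries C6, which bears a methyl group and the terminal methylene carbon C2. The products are `C[CH:4]=[CH2:3]` and `C[C:6](=[C:9]=O)[CH3:2]`. To get from one drawing to the other, C2-H3 forms, C3-H3 breaks and C4-C9 breaks. Beside that, C4-C3 rises to a double bond, C9-C6 rises to a double bond, and C6-C2 drops to a single bond. The atoms H3, C3, C4, C9, C6 and C2 close a ring of six at the saddle point.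

What did the forecaster make of the height of the climb? The forecaster reasoned that the oxygen on the carbonyl carbon turns the departing fragment into a cumulene of high energy, so that the barrier should lie above that of a plain hydrocarbon cleavage of the same kind. It reasoned that the methyl groups on the two substituted carbons would trim the barrier somewhat, but it thought that this would leave the estimate as it stood. On geometry, the forecaster pictured the hydrogen roughly midway between its two carbons, with its old bond stretched. The carbon-carbon bond was expected to be considerably elongated, because the forecaster thought that its cleavage trails the hydrogen motion. The forecaster judged that the hydrogen would be only partly transferred at the saddle point, and it concluded that the transition state would be central.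

Which number has to be known at the outset? The place of the hydrogen. In the reactant the optimised structure has a C3-H3 distance of 1.10 Å at the reactant end of the path. At the saddle point the calculation finds a C3-H3 distance of 1.45 Å at the transition state. The forecast of 1.40 Å for C3-H3 is 0.05 Å shorter than the calculated value and counts as a hit. Where is the hydrogen relative to its new partner? On that, C2-H3 at the transition state, 1.31 Å, is shorter than C3-H3, 1.45 Å.

Next, how far apart have the two carbons of the breaking skeleton bond moved? The starting value is a C4-C9 distance of 1.54 Å at the reactant end of the path, and the saddle point shows a C4-C9 distance of 2.07 Å at the transition state. For this separation, the forecast of 2.15 Å for C4-C9 is 0.08 Å longer than the calculated value and counts as a hit.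

Is this stationary point a true saddle, and what moves in it? It carries a single imaginary frequency of 1167i cm-1. Within that mode, C3-H3 makes up 53% of the stretching of the three forming and breaking bonds in the imaginary mode, and C2-H3 makes up 44% of the stretching of the three forming and breaking bonds in the imaginary mode. By contrast, C4-C9 makes up 3% of the stretching of the three forming and breaking bonds in the imaginary mode.

Lengths alone do not tell how much bonding is left, and a definition is needed before asking: bond orders are Wiberg bond orders in the IAO basis and charges are IAO charges, at B3LYP-D3(BJ)/def2-SVP. The computed structure has a bond order of 0.41 for C3-H3 at the transition state and a bond order of 0.42 for C4-C9. The new bond to hydrogen shows a bond order of 0.52 for C2-H3. Along the carbon frame stand a bond order of 1.39 for C4-C3, a bond order of 1.31 for C9-C6 and a bond order of 1.31 for C6-C2. How far is that in terms of the whole change? On average the three forming and breaking bonds stand at 57% of their change in bond order. As to where the saddle point lies on the path, the blind forecast that the transition state would be central holds: the transition state is central.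

Does the hydrogen travel with a changed charge? The calculation assigns a charge of 0.12 e on H3 at the reactant end of the path and a charge of 0.14 e on H3 at the transition state.

What remains is the energy, and a convention has to be fixed for it: what follows is electronic energy at ωB97M-V/def2-TZVP on geometries from B3LYP-D3(BJ)/def2-SVP in the gas phase wherever nothing else is named, with each barrier counted from the minimum at the reactant end of the path. The two ends of the path are separated by a 25.7 kcal/mol reaction energy in electronic energy between the minima at the two ends of the path at ωB97M-V/def2-TZVP//B3LYP-D3(BJ)/def2-SVP in the gas phase. The climb to the saddle point comes out as a barrier in electronic energy above the minimum at the reactant end of the path at ωB97M-V/def2-TZVP//B3LYP-D3(BJ)/def2-SVP in the gas phase that comes to 66.9 kcal/mol. The blind forecast of 52.0 kcal/mol for the barrier in electronic energy above the minimum at the reactant end of the path at ωB97M-V/def2-TZVP//B3LYP-D3(BJ)/def2-SVP in the gas phase lies 14.9 kcal/mol under the calculated value.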